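`CC[C@H]1[C@H]([N+](=O)[O-])[C@H:6]2[C:7](=O)[O:2][C@@H:1]1[CH:4]=[CH:5]2>>O=[C:7]=[O:2].CC[C@H]1[C@H]([N+](=O)[O-])[CH:6]=[CH:5][CH:4]=[CH:1]1`

`CO[C@@H]1[C@@H]([N+](=O)[O-])[C@@H:6]2[C:7](=O)[O:2][C@H:1]1[CH:4]=[CH:5]2>>O=[C:7]=[O:2].CO[C@@H]1[C@@H]([N+](=O)[O-])[CH:6]=[CH:5][CH:4]=[CH:1]1`

Read from left to right, both reactions drawn here are of one class: each is a retro-Diels-Alder loss of carbon dioxide from the bicyclic adduct of a 2-pyrone and an alkene.

The ethyl member and the methoxy member share one skeleton: a six-membered carbon ring spanned across opposite corners by a two-atom ester bridge. The bridgehead C1 carries the ring oxygen O2 and the bridgehead C6 carries the carbonyl carbon C7, while C4 and C5 are joined by the ring's double bond and link the two bridgeheads on one side. On the other side stand two saturated ring carbons, and the one bonded to C6 bears a nitro group in both members. In both reactions C6-C7 breaks and C1-O2 breaks, and no bond forms between atoms that were separate. C6-C5 rises to a double bond, C4-C1 rises to a double bond, and C5-C4 drops to a single bond. O2-C7 rises to a double bond. The one changed group stands on the saturated carbon bonded to C1: an ethyl group in the ethyl member, a methoxy group in the methoxy member. This carrying carbon is next to a reacting atom, and none of its own bonds breaks. The products of each reaction are carbon dioxide and a cyclohexadiene that retains both substituents on its two saturated carbons.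

Either member's barrier starts from the reactant at its lowest located minimum; both kinds of energy rest on the geometries computed at B3LYP-D3(BJ)/def2-SVP, and the harmonic frequencies are computed there too; at 1.0 kcal/mol or less a gap counts as too close to call; the barriers are given at B3LYP-D3(BJ)/def2-SVP, in the gas phase, all of them; 298.15 K and 1 atm, ideal gas, are the conditions of the free energies.

The barriers in electronic energy are 31.0 kcal/mol for the ethyl member and 32.8 kcal/mol for the methoxy member: the two lie 1.8 kcal/mol apart, and the ethyl member has the lower barrier.

In free energy one finds a barrier of 27.3 kcal/mol for the ethyl member and of 29.6 kcal/mol for the methoxy member: the ethyl member has the lower barrier, by 2.3 kcal/mol.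

From electronic energy to free energy the ethyl member's barrier moves by -3.7 kcal/mol and the methoxy member's by -3.2 kcal/mol; taken as the methoxy member's barrier less the ethyl member's, the gap is +1.8 kcal/mol in electronic energy and +2.3 kcal/mol in free energy, a move of 0.5 kcal/mol.

With 115 pairs of 117 reactions of this class counted, the same change of the kind of energy moves a barrier by 3.1 kcal/mol in the median and a pair's gap by 0.2 kcal/mol, sizes without sign; eight of ten gaps move by 0.3 kcal/mol or less; taken over the 26 pairs whose gap is called in electronic energy: the same order in free energy in 21, the other order in none, too close to call in 5; this pair is one of those counted.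

When a further pair of the class is taken up, what the gap is in electronic energy serves as the estimate in free energy, and eight of ten stay within 0.3 kcal/mol of that; a single barrier is another matter: its median move, 3.1 kcal/mol, is at least twice the gap's, 0.2 kcal/mol; these numbers leave aside how near the harmonic treatment comes to the truth.

This pair's gap moves by 0.5 kcal/mol, beyond the allowance of 0.3 kcal/mol; the ethyl member has the lower barrier in electronic energy and in free energy alike: the order holds.

How often such an estimate holds was counted on some computed cases of the class; for further cases it may hold less often.

With the geometries unchanged, a better level, ωB97M-V/def2-TZVP, gives electronic barriers of 38.0 kcal/mol for the ethyl member and 40.5 kcal/mol for the methoxy member.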